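Every atom keeps its partners across this step, and the drawing at the start serves equally for the end. Each shows the passage of two linked aromatic rings through a common plane. Each case below is told through its rings, the neighbours of the axis, and the geometry at the transition state. Both geometries and energies come from OrbMol v2, which is a neural network potential.

We begin with compound P, `c1(OC)c[cH:1][c:2]([c:9]([C:4](F)(F)F)c1)-[c:3]1[cH:8]cnc2n(c(CC)[n:5][c:6]21)[C@@H](CCC)C`. Its moving bond, C3-C2, joins a pyridine ring, fused to an imidazole ring, to a benzene ring that carries a methoxy group. The imidazole ring holds an ethyl group on carbon and a branched alkyl chain on nitrogen, both remote from the axis. Around C3-C2 of compound P, C6 belongs to a fused ring, C8 bears a hydrogen, C9 bears a trifluoromethyl group and C1 bears a hydrogen. At the saddle point C6 of compound P faces C1 and C8 faces C9. At the transition state the twist about C3-C2 of compound P comes to 0°; it is about 60° at the start and about 60° at the end. On the edge where C6 of compound P faces C1, the closest contact at the saddle point is N5···H1 at 1.99 Å. The group joined through C9-C4 of compound P turns as well.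

Compound Q, `[nH]1c([cH:12][c:11]([c:17](c1=O)[C:14]#N)-[c:15]1[c:13]2c([nH][cH:10]1)cccc2)-c1cc2c(CCCC2)cc1`, links a pyridone ring to an indole through C11-C15. The pyridone ring holds its carbonyl group beside C17, a hydrogen on its ring nitrogen, and a tetrahydronaphthalene unit on the carbon beside C12. The indole keeps the hydrogen on its own nitrogen, and its benzene ring lies on the far side of C13. Around C11-C15 of compound Q, C13 belongs to a fused ring, C10 bears a hydrogen, C17 bears a cyano group and C12 bears a hydrogen. In the flat form of compound Q C17 lines up with C10, and C12 with C13. The twist of one ring against the other of compound Q goes from about 35° at the start to 0° in the transition state and to about 35° at the end. Where C17 of compound Q passes C10, the nearest approach is C14···H10 at 2.29 Å.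

Compound R, `c1c(Cn2c3c([cH:25][c:20](-[c:23]4[c:19]5c(ccc[cH:21]5)cc[cH:24]4)[c:22](c3)C#N)cc2)n(cn1)Cc1ccc(C#N)cc1`, joins a naphthalene to the benzene ring of an indole through C23-C20. The indole nitrogen carries a methylene bridge to an imidazole ring, and the nitrogen of that imidazole ring holds a cyanobenzyl group, a long side chain that stands well away from the axis. Of the four atoms beside the axis of compound R, C19 belongs to a fused ring, C24 bears a hydrogen, C22 bears a cyano group and C25 bears a hydrogen. In the flat form of compound R C19 lines up with C25, and C24 with C22. At the transition state the twist of one ring against the other of compound R comes to 9°; it is about 55° at the start and about 60° at the end. Where C19 of compound R passes C25, H21···H25 closes to 1.69 Å in the transition state.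

With these geometries in view, how do the barriers rank across the group? The measure is gas-phase electronic energy, from the first minimum. The calculation assigns a barrier of 8.3 kcal/mol for compound P and a barrier of 3.3 kcal/mol for compound Q. Alongside these stands a barrier of 18.9 kcal/mol for compound R. A single starting conformer stands behind each barrier. The end of compound P lies at 0.1 kcal/mol against the start, which counts as level, and end minus start of compound Q is 0.1 kcal/mol, too little to call one the lower. The end of compound R lies 1.2 kcal/mol above the start. The barriers rise in the order compound Q, compound P, compound R. Read against the drawings, this sequence places the ring pairs side by side. These are different molecules, so a gap in barrier need not come from the axis alone. Each framework brings its own ring pair, its own neighbours and its own remote groups to the comparison. The potential approximates ωB97M-V in def2-TZVPD. Every figure quoted above belongs to that treatment. Each molecule has a single computed transition state here, and others may exist.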